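`C[C@@:1](N)([CH:7]=O)[NH:6][CH:3]=O`

I start with the ring in which the bonds change. At the saddle point the reacting atoms form a ring of four atoms: C1, C7, C3 and N6. I draw the reactant as `C[C@@:1](N)([CH:7]=O)[NH:6][CH:3]=O`. C1 is the central carbon. It carries a methyl group, an amino group, the aldehyde carbon C7 and the amide nitrogen N6. N6 in turn holds the formyl carbon C3.

Now I walk round the ring. C1-C7 breaks. That frees the aldehyde group from the central carbon. N6-C3 breaks. That frees the formyl group from nitrogen. C7-C3 forms, and the two freed carbons are joined. C1-N6 rises to a double bond. I check the products. One fragment is `[H]/[N:6]=[C:1](/C)N`, where C1 keeps its methyl and amino groups. The other is `O=[CH:3][CH:7]=O`, two aldehyde carbons side by side. Every atom has its place. I commit to this picture: two bonds lost, one new bond, one single bond turned double, all in the same step.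

What does such a four-atom exchange cost? I need a convention for the energies, and I fix it now: what follows is electronic energy at B3LYP-D3(BJ)/def2-SVP in the gas phase wherever nothing else is named, with each barrier counted from the minimum at the reactant end of the path.

How high is the climb at the level of the geometries, and how do the other levels compare on those same structures? The calculation answers in one line: on the geometries optimised at B3LYP-D3(BJ)/def2-SVP, the saddle point's and those of the minima on both sides, the barrier in electronic energy above the minimum at the reactant end of the path in the gas phase comes to 67.5 kcal/mol at B3LYP-D3(BJ)/def2-SVP, 67.9 kcal/mol at B3LYP/def2-SVP and 70.1 kcal/mol at M06-2X/def2-TZVP.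

Next I take the levels one after another, beginning with the one that shares its basis set with the geometry's own level. How much does the barrier move there? The calculation says that, set against B3LYP-D3(BJ)/def2-SVP, B3LYP/def2-SVP//B3LYP-D3(BJ)/def2-SVP moves the barrier, counted from the minimum at the reactant end of the path, by 0.5 kcal/mol, which counts as about the same, both in electronic energy in the gas phase.

Then I turn to the remaining level. Which way does the number go this time? Here, set against B3LYP-D3(BJ)/def2-SVP, M06-2X/def2-TZVP//B3LYP-D3(BJ)/def2-SVP raises the barrier, counted from the minimum at the reactant end of the path, by 2.6 kcal/mol, both in electronic energy in the gas phase.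

The barrier is done. What about the far end of the path, where the two fragments lie? At the geometry's own level the calculation gives a reaction energy in electronic energy between the minima at the two ends of the path at B3LYP-D3(BJ)/def2-SVP in the gas phase that comes to 21.1 kcal/mol. I go on to the next level and find a reaction energy in electronic energy between the minima at the two ends of the path at B3LYP/def2-SVP//B3LYP-D3(BJ)/def2-SVP in the gas phase that comes to 19.0 kcal/mol. For the remaining level the calculation gives a reaction energy in electronic energy between the minima at the two ends of the path at M06-2X/def2-TZVP//B3LYP-D3(BJ)/def2-SVP in the gas phase that comes to 22.6 kcal/mol.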